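We start with the ring of atoms in which the bonds change, and you find it by reading this reaction: `CS[C:7](=[S:6])[O:1][C:9](C)(C)[CH:3](C)C>>CS[C:7]([SH:6])=[O:1].C[C:9](C)=[C:3](C)C`. The step drawn here, read from left to right, is a Chugaev elimination.

So where is the ring? At the saddle point the reacting atoms form a ring of six: S6, C7, O1, C9, C3 and H3. Let me walk you round those atoms in the reactant, `CS[C:7](=[S:6])[O:1][C:9](C)(C)[CH:3](C)C`. What is C7? It is the carbon of a dithiocarbonate group: it carries S6 as a double-bonded sulfur, O1 as a single-bonded oxygen, and a methylthio group. O1 joins that group to C9. And what sits on C9? Two methyl groups, with C3 as its third carbon neighbour, and no hydrogen. C3 in turn carries two methyl groups and H3, its one hydrogen. Notice what stands outside the ring of the saddle point: the methylthio group and all four methyl groups.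

Which bonds change? You can count them off the two sides of the arrow. H3-C3 breaks and C9-O1 breaks, and those are the two bonds lost. H3-S6 forms, and it is the one new bond between atoms that were apart in the reactant. Three further bonds change their order in the same step: C3-C9 rises to a double bond, O1-C7 rises to a double bond, and C7-S6 drops to a single bond.

What comes out? One molecule goes in and two emerge: `CS[C:7](=[O:1])[SH:6]`, a thiol that keeps the methylthio group on C7, and `C[C:9](C)=[C:3](C)C`, an alkene with two methyl groups on each of C9 and C3.

Both barriers count from the reactant at its lowest located minimum, at B3LYP-D3(BJ)/def2-SVP, with geometries and harmonic frequencies of that level, as an ideal gas at 298.15 K and 1 atm; in this class one molecule passes through the saddle point. The Gibbs free energy of activation is the electronic barrier plus the changes in zero-point energy and thermal enthalpy, plus the entropy term, which is minus the temperature times the change in entropy. A correction of -4.6 kcal/mol leads from 28.1 kcal/mol in electronic energy to 23.5 kcal/mol in free energy. By itself the entropy term is -1.2 kcal/mol: on one molecule's way to the saddle point, translation and nearly all rotation stay as they were. 109 reactions of the class are counted: their median correction is -4.8 kcal/mol, and four of five run from -5.9 kcal/mol to -3.2 kcal/mol; here it lies inside that range. Taking 4.8 kcal/mol off the electronic barrier of each of these reactions gave the one in free energy to within 1.6 kcal/mol in at least four cases in five: the margin to keep. 28.1 kcal/mol less 4.8 kcal/mol leaves 23.3 kcal/mol; computed: 23.5 kcal/mol; the gap, 0.2 kcal/mol, lies inside the margin.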